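`C[S:4]C.C[C:9](=[O:6])[O:1][OH:5]`

Two methyl groups sit on the sulfur S4 in `C[S:4]C`, and those two carbons are its only neighbours. The other partner, `C[C:9](=[O:6])[O:1][OH:5]`, has a methyl group on C9, and C9 also carries the doubly bonded O6 and the singly bonded O1. From O1 the chain runs on to O5, and O5 ends in the hydrogen H5. So two oxygens stand side by side here, O1 tied to carbon and O5 tied to hydrogen. The whole change as drawn is `C[S:4]C.C[C:9](=[O:6])[O:1][OH:5]>>C[S:4](C)=[O:5].C[C:9]([OH:6])=[O:1]`.

Follow O5 across the arrow. On the left it is bonded to O1 and H5; on the right its one neighbour is S4, drawn with a double bond. S4-O5 forms and O5-O1 breaks, so the sulfur picks up an oxygen atom from the other partner. Now follow H5. It starts on O5 and ends on O6, the doubly bonded oxygen of the left-hand structure. O5-H5 breaks and H5-O6 forms. The atoms O5, O1, C9 and O6 lie in a row, so the hydrogen ends at the other end of that row from where it started.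

Then look at C9. It keeps its methyl group and both of its oxygens, and what changes is the job of each oxygen. O1-C9 rises to a double bond and C9-O6 drops to a single bond, so on the right C9 carries a doubly bonded O1 and a hydroxyl oxygen O6. Two bonds form and two break in this step, and two others change their order. The three methyl groups stay where they are, and no carbon-carbon or carbon-sulfur bond changes as drawn. No formal charge is drawn on either side of the arrow. The height of the barrier for this set of changes is a question for the calculation.

Each number in a solvent rests on single points at the gas-phase geometries, in electronic energy at B3LYP-D3(BJ)/def2-SVP, and is set against the gas phase; the barrier is counted from the complex of the two partners; up to 0.5 kcal/mol counts as about the same. For this set of bond changes the calculation gives a barrier of 13.4 kcal/mol in the gas phase. Acetonitrile lowers the barrier by 5.3 kcal/mol in the conductor-like model and lowers it by 3.5 kcal/mol in SMD. Toluene lowers the barrier by 2.7 kcal/mol in the conductor-like model and lowers it by 1.7 kcal/mol in SMD. Of the two solvents in the conductor-like model, acetonitrile gives the lower barrier, by 2.6 kcal/mol. By charge is meant the IAO charge. The named atoms as drawn are S4, O5, H5, O6, O1 and C9, and at them S4-O5 forms, H5-O6 forms, O5-H5 breaks, O5-O1 breaks, O1-C9 rises to a double bond and C9-O6 drops to a single bond. Signs aside, the named atoms bear 0.75 e more charge at the transition state than at the reactant end of the path. In every 100 steps computed alike whose named atoms bear over 0.10 e more charge, signs aside, at the transition state, acetonitrile in the conductor-like model lowers the barrier in 71, raises it in 9 and leaves it about the same in 20: this step belongs to the 71 with the lower barrier; in SMD acetonitrile lowers this step's barrier.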